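A: Start from the drawing, `O=C1[C@@H]2[CH2:3][C@@H:8]2[O:9]1`. A three-membered carbon ring shares one edge with a four-membered lactone ring. C8 sits at one ring fusion. It carries H8 and the ring oxygen O9, and it is bonded to the methylene carbon C3.

B: And the other fusion carbon?

A: It holds the carbonyl carbon of the lactone and is the second neighbour of C3. It stays bonded to C3 throughout.

B: Now the product, `O=C1[C@H]([CH3:3])[C-:8]=[O+:9]1`. What has to change?

A: Three things can be read off directly. C8-C3 breaks, so the three-membered ring opens. C8-H8 breaks. C3-H8 forms, which turns the methylene group into a methyl group on the old fusion carbon. The four-membered ring survives.

B: C8 is then left with two neighbours, drawn with a negative formal charge next to a positive O9.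

A: Yes, and O9-C8 rises to a double bond in the drawing.

B: The atoms that react are C8, H8 and C3, a ring of three atoms at the transition state. My questions, then. Where do the atoms stand near the start of the bond changes, and what is the energy there? Where does the transition state lie? How high is it? Does the path pause anywhere? And what does the far end look like?

A: Two conventions are needed. For the energies, barriers are counted from the minimum at the reactant end of the path; unless something else is named they are given in electronic energy, in the gas phase, at B3LYP-D3(BJ)/def2-SVP. For the bonding, bond orders are Wiberg bond orders in the IAO basis and charges are IAO charges.

B: Then take the reactant end. I want to see H8 between its two carbons and the length of the ring bond.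

A: The calculation gives that at 6% of the stretch of the path in which the bonds change the electronic energy at B3LYP-D3(BJ)/def2-SVP in the gas phase is 37.4 kcal/mol above the minimum at the reactant end of the path, with C3-H8 at 2.03 Å (bond order 0.02), C8-H8 at 1.10 Å (0.91), C8-C3 at 1.81 Å (0.84).

B: Next, the position of the saddle point on that same stretch.

A: According to the calculation, the transition state comes at 40% of the stretch of the path in which the bonds change. In addition, judged by how far the bond changes have come, the transition state is central.

B: What do the three bonds look like right there?

A: The calculation finds that at 40% of the stretch of the path in which the bonds change the electronic energy at B3LYP-D3(BJ)/def2-SVP in the gas phase is 59.0 kcal/mol above the minimum at the reactant end of the path, with C3-H8 at 1.33 Å (bond order 0.43), C8-H8 at 1.32 Å (0.49), C8-C3 at 1.90 Å (0.53).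

B: Does each bond have its own midpoint?

A: Each has one from the calculation: C3-H8 is half changed at 42% of the stretch of the path in which the bonds change, C8-H8 is half changed at 41% of that stretch, and C8-C3 is half changed at 41% of that stretch.

B: Is there any plateau or resting place on the way?

A: As the calculation traces it, the path has a single stage.

B: Then the height, stated as a barrier.

A: The calculation yields a 59.0 kcal/mol barrier in electronic energy above the minimum at the reactant end of the path at B3LYP-D3(BJ)/def2-SVP in the gas phase. Single-point energies on the same geometries yield a 57.3 kcal/mol barrier in electronic energy above the minimum at the reactant end of the path at ωB97M-V/def2-TZVP//B3LYP-D3(BJ)/def2-SVP in the gas phase.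

B: Last, the product end. Look at H8 on its methyl carbon, at its distance from C8, and at the gap where the ring bond was.

A: There the calculation shows that at 98% of the stretch of the path in which the bonds change the electronic energy at B3LYP-D3(BJ)/def2-SVP in the gas phase is 43.3 kcal/mol above the minimum at the reactant end of the path, with C3-H8 at 1.12 Å (bond order 0.92), C8-H8 at 2.11 Å (0.04), C8-C3 at 2.27 Å (0.08).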